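Groups at the reacting atoms, straight from the drawing: `[H]/[N:4]=[N:2]/N(C)[O:8][CH2:5]O>>[H]/[N:4]=[N+:2](/N(C)[O-:8])[CH2:5]O`. This step is classed by the bonds that change in it: a carbon-nitrogen bond forms and a carbon-oxygen bond breaks; the other members are steps that start from one molecule, taken from two public data sets and computed anew, that share this pattern. Of a structure only the changing bonds, and which of them have an atom in common, decide on membership; 10 non-hydrogen atoms is the largest member's size. The reactant is an open chain carrying one branch, a methyl group, on its central nitrogen. That nitrogen is bonded to three heavy atoms: the methyl carbon, N2 and O8. At one end of the chain stands N4, which bears a hydrogen and is double-bonded to N2. N2 carries no substituent beyond N4 and the central nitrogen. At the other end, O8 links the central nitrogen to C5, a methylene carbon that also bears a hydroxyl group. N2 and O8 are both neighbours of the central nitrogen, so C5 and its hydroxyl group pass between two atoms that share that neighbour. The C5-O8 bond breaks and C5-N2 forms, in the same step. What is new in the product is the C5-N2 bond: N2 now bears the hydroxymethyl group beside N4 and the central nitrogen, with a formal positive charge, and O8, with the central nitrogen as its one bonded partner, is drawn with a formal negative charge. Barriers from the minimum at the reactant end of the path, in electronic energy, in the gas phase, on geometries optimised at B3LYP-D3(BJ)/def2-SVP. This step's barrier reads 68.9 kcal/mol at M06-2X/def2-TZVP and 66.5 kcal/mol at ωB97M-V/def2-TZVP, a move by -2.4 kcal/mol. Its class, 120 steps computed alike, has a median of -2.3 kcal/mol for that change, with eight of ten from -3.1 kcal/mol to -0.2 kcal/mol: this step lies inside that span. Take the barrier at M06-2X/def2-TZVP of a next step computed alike and add the median of its class; the barrier at ωB97M-V/def2-TZVP should lie within 2.1 kcal/mol of that: in the class itself that held for eight of ten or more of the steps. Taken as it is, this step's barrier at M06-2X/def2-TZVP misses the one at ωB97M-V/def2-TZVP by 2.4 kcal/mol; the sum with the median, 66.6 kcal/mol, is 0.1 kcal/mol off, within the allowance. This step belongs to the 120 steps counted.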